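The alcohol `C=[C:5](C)[CH2:3][OH:10]` carries its hydroxyl group on a methylene carbon, C3, and C3 is joined to C5, the inner carbon of a double bond that also bears a methyl group. The partner `[CH2:7]=[N:6][NH2:1]` has an amino nitrogen, N1, next to an imine nitrogen, N6, which is doubly bonded to the methylene carbon C7. With labels the step is `C=[C:5](C)[CH2:3][OH:10].[NH2:1][N:6]=[CH2:7]>>[O:10]=[CH2:3].C=[CH:5]C.[NH+:6](=[CH2:7])[NH-:1]`. Hydrogen H10 leaves the oxygen, so O10-H10 breaks and H10-N6 forms. The link between carbinol carbon and alkene carbon, C3-C5, breaks. Hydrogen H1 leaves the amino group, so N1-H1 breaks and C5-H1 forms. What remains is `C=O`, `C=CC` and `[CH2:7]=[NH+:6][NH-:1]`, the last drawn with a positive charge on N6 and a negative charge on N1.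

The forecaster reasoned that the products would rule the energetics, since a carbon-carbon single bond has to be cut and separated charges have to be made without any surroundings to help. From this the forecaster concluded that the transition state would be late and that the barrier should be very high. On the sequence, the forecaster thought the move of H10 from oxygen to the imine nitrogen would be the easy motion and should come first. Negative character on oxygen was expected to push the carbon-carbon bond apart. The forecaster judged the delivery of H1 to carbon to be the hard motion that would come afterwards. Within that delivery, the forecaster argued that the bond from nitrogen to H1 would have to loosen before real bonding at carbon could set in. The forecaster pictured a path that would run in two stages: the hop of H10, then the cleavage along with the delivery of H1.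

Now to the computed path, with two conventions up front. For energies, unless something else is named, an energy here is an electronic energy at B3LYP-D3(BJ)/def2-SVP in the gas phase, and a barrier is counted from the complex of the two partners. For the bonds, bond orders are Wiberg bond orders in the IAO basis and charges are IAO charges.

A place to look on the way up is the pair of hydrogens, each between its old and its new partner, along with the carbon-carbon link: at 26% of the stretch of the path in which the bonds change the electronic energy at B3LYP-D3(BJ)/def2-SVP in the gas phase is 33.0 kcal/mol above the complex of the two partners, with H10-N6 at 1.53 Å (bond order 0.21), C5-H1 at 1.76 Å (0.08), O10-H10 at 1.00 Å (0.67), C3-C5 at 1.83 Å (0.82), N1-H1 at 1.03 Å (0.81).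

How high is the top? The calculation gives a 67.4 kcal/mol barrier in electronic energy above the complex of the two partners at B3LYP-D3(BJ)/def2-SVP in the gas phase. A single-point energy on the same geometry gives a 77.6 kcal/mol barrier in electronic energy above the complex of the two partners at ωB97M-V/def2-TZVP//B3LYP-D3(BJ)/def2-SVP in the gas phase. On the height, the blind forecast of 48.0 kcal/mol for the barrier in electronic energy above the complex of the two partners at B3LYP-D3(BJ)/def2-SVP in the gas phase came out 19.4 kcal/mol too low. As for where the top lies, the transition state comes at 49% of the stretch of the path in which the bonds change. The blind forecast that the transition state would be late holds: judged by how far the bond changes have come, the transition state is late.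

What about the two halves of each hydrogen transfer? For H10, along the path H10-N6 and O10-H10 change together. For H1: the blind forecast that N1-H1 would change before C5-H1 along the path does not hold: along the path N1-H1 and C5-H1 change together.

Past the top, the thing to check is how the three fragments stand towards one another and where H10 and H1 now sit: at 75% of the stretch of the path in which the bonds change the electronic energy at B3LYP-D3(BJ)/def2-SVP in the gas phase is 54.4 kcal/mol above the complex of the two partners, with H10-N6 at 1.05 Å (bond order 0.74), C5-H1 at 1.11 Å (0.78), O10-H10 at 1.61 Å (0.14), C3-C5 at 2.31 Å (0.12), N1-H1 at 1.72 Å (0.12).

That leaves the shape of the whole path, and here the blind forecast that the path would run in two stages does not hold: the path has a single stage.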